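Straight from `ClC=[C:6]=[O:8].C[C:5](F)=[C:2]=O>>C[C@@:5]1(F)/[C:6](=C\Cl)[O:8][C:2]1=O`, the bonds to make are C5-C6 and C2-O8. The step drawn here, read from left to right, is a [2+2] cycloaddition of two ketenes to a 4-alkylidene beta-lactone (the diketene type). Two bonds drawn double on the left take part as well: C5-C2 drops to a single bond, and C6-O8 drops to a single bond.

Molecule by molecule, then. `[O:8]=[C:6]=CCl` is chloroketene: C6 is the central carbon of its cumulated chain, double-bonded to O8 and also to a carbon that carries one chlorine and one hydrogen. `C[C:5](F)=[C:2]=O` is the fluorinated ketene: C5 is its end carbon, carrying a methyl group and a fluorine, and C2 is its central carbon, double-bonded to C5 and to an unlabelled oxygen. Neither molecule carries a formal charge.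

Note for later: the two ketenes offer different bonds. Chloroketene reacts through its carbon-oxygen double bond, the pair C6 and O8. Its carbon-carbon double bond, the one to the chlorine-bearing carbon, is still there on the right. The fluorinated ketene reacts through its carbon-carbon double bond, the pair C5 and C2. Its carbon-oxygen double bond, the one to the unlabelled oxygen, is also still there on the right. So the substituted end carbon of one ketene bonds to the central carbon of the other, and the oxygen of chloroketene bonds to the central carbon of the fluorinated ketene. Every atom of the two reactants stands in the one product.

What is new in `C[C@:5]1(F)[C:2](=O)[O:8]/[C:6]1=C/Cl` is a four-membered ring of C5, C6, O8 and C2. O8 is now the ring oxygen between C6 and C2, and C2 is the lactone carbonyl carbon. C5 now bears four different groups, methyl, fluorine, C6 and C2, which makes it a stereocentre. C6 bears the exocyclic double bond to the chlorine-bearing carbon, drawn with a defined geometry.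

B3LYP-D3(BJ)/def2-SVP for energies, geometries and harmonic frequencies alike, ideal gases at 298.15 K and 1 atm each; in this class two molecules meet at the saddle point, and barriers count from the separated molecules. From electronic to Gibbs free energy a barrier adds three changes: zero-point energy, thermal enthalpy, and entropy times minus the temperature. 10.0 kcal/mol in electronic energy, 23.4 kcal/mol in free energy: a correction of +13.4 kcal/mol. Two molecules become one unit at the saddle point, so free motion turns into vibration: the entropy term alone comes to +13.1 kcal/mol. Over 272 counted reactions of the class: a median of +14.0 kcal/mol, +13.1 kcal/mol to +14.9 kcal/mol for four in five; here it lies inside that range. Among these reactions a correction of +14.0 kcal/mol brought the electronic barrier to the one in free energy, within a margin of 0.9 kcal/mol, in at least four cases in five. Here: 10.0 kcal/mol plus 14.0 kcal/mol makes 24.0 kcal/mol, against 23.4 kcal/mol computed: 0.6 kcal/mol apart, inside the margin.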